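`CC[C@H:8]1[CH2:1][C:5](OC)=[N:4]1`

C8 carries an ethyl group and one hydrogen, and it is the one stereocentre in the molecule. C5 carries a methoxy group, attached through its oxygen. C1 is a plain methylene with two hydrogens and no group of its own, and N4 has no substituent at all. Note to self: keep these four atoms straight, because every bond that changes runs between them.

The reactant, `CC[C@H]1CC(OC)=N1`, is a four-membered ring of three carbons and one nitrogen, and it holds one double bond. With labels it is `CC[C@H:8]1[CH2:1][C:5](OC)=[N:4]1`. Walking round the ring: C8 is bonded to C1, C1 to C5, C5 to N4 by the double bond, and N4 back to C8. The methylene therefore sits between the carbon with the ethyl group and the carbon with the methoxy group, and the nitrogen links those two carbons on the other side.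

The whole reaction as drawn is `CC[C@H:8]1[CH2:1][C:5](OC)=[N:4]1>>CC/[CH:8]=[N:4]/[C:5](OC)=[CH2:1]`. C1-C8 breaks and the ring opens. In the same step, C1-C5 rises to a double bond, N4-C8 rises to a double bond, and C5-N4 drops to a single bond. No hydrogen moves.

The product, `C=C(/N=C/CC)OC`, labelled `CC/[CH:8]=[N:4]/[C:5](OC)=[CH2:1]`, is an open chain that runs C8, N4, C5, C1. The ethyl group stays on C8, which keeps its one hydrogen, and the stereocentre is gone. The methoxy group stays on C5. C1 ends up as the terminal methylene of the chain. N4 stands between two carbons and still has no substituent. The ethyl group and C5 are drawn on opposite sides of the double bond at N4.

For this reaction's class there is a card, counted over 41 reactions that we computed ourselves; as drawn, each is a four-electron ring opening of a 1-azetine, and each has a path that joins its two ends; all of them are computed here along the path that forms the new carbon-nitrogen double bond in the (E) form, and start from a 2-methoxy-1-azetine with a group at position 4. A barrier counts from the minimum at the reactant end of the path; all energies are electronic, at ωB97M-V/def2-TZVP//B3LYP-D3(BJ)/def2-SVP in the gas phase. The card's median barrier is 34.8 kcal/mol, and eight of ten of its barriers lie between 27.7 kcal/mol and 38.9 kcal/mol. As an estimate for a member left out, the median of the others has a mean absolute error of 2.9 kcal/mol; for 54% of the members it lies within two kcal/mol. This reaction's own estimate, made without it, is 34.8 kcal/mol. The barrier from the calculation itself is 37.8 kcal/mol. Among the card's barriers this one lies inside the span that holds eight of ten. The estimate is 3.0 kcal/mol too low; this miss is about as large as the card's mean error, 2.9 kcal/mol. At the saddle point, C1-C8 measures 2.12 Å to 2.17 Å in eight of ten of the card's reactions, 2.16 Å by the card's estimate and 2.18 Å in the calculation. The saddle point is central, judged by how far the bond changes have come.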